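Let us put the step on the board: `Fc1cc(OCCOc2cc3c([nH:4][c:9](n3C(C)C)=[O:7])cc2)ccc1.C[OH:8]>>c1(OCCOc2cccc(F)c2)cc2c(cc1)[n:4][c:9]([OH:7])n2C(C)C.C[OH:8]`. At first glance the forecaster pictured methanol as a bridge between N4 and O7. In kind, the step is a proton shift from a nitrogen to the oxygen of the carbonyl group beside it, with methanol carrying the proton. Reading the drawing ourselves, we see that in the substrate N4 carries H4 and C9 carries O7 as a carbonyl group, while the methanol carries H8 on O8. In the products the former H8 sits on O7, the former H4 sits on O8, and N4 bears no hydrogen. So O7-H8 and H4-O8 form, and N4-H4 and H8-O8 break. The forecaster saw the drawings, the changing bonds, the method and the questions, and no number.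

The forecaster reasoned that a relay through methanol should cost less than a direct shift from N4 to O7. It expected the two proton transfers to be coupled. The forecaster argued that donation from both nitrogens should stabilise the carbonyl group strongly. It expected the hydroxy form to recover only part of that through its aromatic ring, so the step should be uphill. The forecaster reasoned that in the gas phase nothing should stabilise the charge separation that develops. It expected the transition state to resemble an ion pair only weakly. The forecaster judged the barrier against similar amide and water relays. It reasoned that methanol should be slightly more basic than water and that the aromatic gain should help. It concluded with one figure for the barrier.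

The forecaster expected a fairly late transition state because the step should be uphill. It reasoned that O7 should be a poor base until H4 leaves N4. It expected H8 to have largely left O8, probably slightly past the midpoint toward O7. It expected N4-H4 to be strongly stretched as well, with H4 roughly central between N4 and O8.

Now we turn to the calculation. The origin of both geometries and energies is OrbMol v2 (a neural network potential). The potential was trained to match ωB97M-V/def2-TZVPD. Electronic energies were corrected by a small network taught on similar steps at the potential's target DFT level. For the energies, the scale is gas-phase electronic energy, from the two partners' complex. Across the step we have an energy change of 9.6 kcal/mol from one end of the path to the other, where the products lie together as one complex. The climb comes out as a barrier of 19.2 kcal/mol. The blind forecast of 23.0 kcal/mol for the barrier came out 3.8 kcal/mol too high. The start is one located arrangement of the partners, in one conformer, which need not be the lowest.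

Now the saddle point itself, atom by atom. GFN2-xTB supplied the Wiberg bond orders. The two new bonds to hydrogen carry an O7-H8 bond order of 0.37 at the saddle and an H4-O8 bond order of 0.50. The two bonds to hydrogen that break carry an N4-H4 bond order of 0.36 and an H8-O8 bond order of 0.46. At C9 we read a C9-N4 bond order of 1.35 and a C9-O7 bond order of 1.30. Among the lengths of this same picture, O7-H8 at the transition state, 1.25 Å, is longer than H4-O8, 1.18 Å. The products carry O7-H8 at 0.99 Å in the path's last minimum and H4-O8 at 0.98 Å in the path's last minimum.

On the nitrogen side we write N4-H4 at 1.01 Å at the reactant end of the path and then N4-H4 at 1.33 Å at the transition state. The forecast of 1.28 Å for N4-H4 was 0.05 Å too short. The methanol offers H8-O8 at 0.98 Å at the path's start, against H8-O8 at 1.18 Å at the saddle point. The forecast of 1.30 Å for H8-O8 was 0.12 Å too long. Zero-point energy is not part of the electronic energies, while a hydrogen moves in this step.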